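The forecaster could see the structures and the bonds that change, and it could see no number from the calculation. What lay before it was this reaction: `Fc1cccc([C:6]#[N+:9][O-:8])c1.FC(F)(F)[C:5]#[CH:4]>>Fc1cccc(-[c:6]2[n:9][o:8][c:5](C(F)(F)F)[cH:4]2)c1`. As drawn, from left to right, this step is a 1,3-dipolar cycloaddition of a nitrile oxide to an alkyne. Partner A is `[O-:8][N+:9]#[C:6]c1cccc(F)c1`, which bears C6, O8 and N9, and partner B is `[CH:4]#[C:5]C(F)(F)F`, which bears C4 and C5.

Read off the drawing, C6 carries the fluorinated benzene ring and is bonded to N9, and N9 is bonded to O8. C5 carries the trifluoromethyl group, and C4 carries the hydrogen at the end of the triple bond. Two bonds form, C6-C4 and O8-C5, and C6, N9, O8, C5 and C4 then make up a ring of five atoms. What has to be settled from this? A reader needs the length of each new contact at the transition state, the place of that state on the path and its height.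

The forecaster reasoned that the carbon-carbon bond would have the larger orbital coefficients at both of its ends. That contact should be the shorter one at the transition state. The forecaster expected the carbon-oxygen contact to stay longer. The trifluoromethyl group on partner B should widen the difference between the two contacts. The same group was thought to lower the empty orbital of partner B. The orbitals of the two partners should then match better. The barrier should come out under that of a plain alkyne. The forecaster judged that building the ring from a triple bond and a dipole should release a great deal of energy. The transition state should then be early, with both forming bonds still long.

Now to the calculation. Is there a single saddle point joining the two sides? Along the path the bonds change in one stage, through a saddle point with a single imaginary frequency of 414i cm-1. Which motion belongs to that frequency? C6-C4 makes up 68% of the stretching of the two forming bonds in the imaginary mode, and O8-C5 makes up 32% of the stretching of the two forming bonds in the imaginary mode.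

How long are the two contacts at that geometry? The optimised structure has a C6-C4 distance of 2.23 Å at the transition state. The forecast of 2.20 Å for C6-C4 is 0.03 Å shorter than the calculated value and counts as a hit. For the other forming bond, the same structure has an O8-C5 distance of 2.30 Å. The forecast of 2.50 Å for O8-C5 is 0.20 Å longer than the calculated value. For a yardstick, the path offers a C6-C4 distance of 1.44 Å at the product end of the path and an O8-C5 distance of 1.34 Å.

A distance is one measure, and the next question needs another. By bond order is meant the Wiberg bond order in the IAO basis, by charge the IAO charge, at B3LYP-D3(BJ)/def2-SVP. The saddle point has a C6-C4 bond order of 0.26 at the transition state and an O8-C5 bond order of 0.19. The other bonds of the ring have an N9-O8 bond order of 1.44, a C6-N9 bond order of 2.09 and a C4-C5 bond order of 2.61. What share of the way have the new bonds come? C6-C4 has made 21% of its change in bond order, and O8-C5 has made 16% of its change in bond order. The two forming bonds have made 19% of their change in bond order on average. The blind forecast that the transition state would be early holds: the saddle point is early.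

Do the reacting atoms carry different charges at the two points? Partner A has -0.02 e on C6 at the reactant end of the path and 0.04 e on C6 at the transition state. Its oxygen has -0.34 e on O8 at the reactant end of the path and -0.28 e on O8 at the transition state. Partner B has -0.16 e on C4 at the reactant end of the path and -0.19 e on C4 at the transition state. Its substituted carbon has -0.07 e on C5 at the reactant end of the path and -0.06 e on C5 at the transition state.

That leaves the energies. Unless something else is named, an energy here is an electronic energy at ωB97M-V/def2-TZVP on geometries from B3LYP-D3(BJ)/def2-SVP in the gas phase and a barrier is counted from the separated molecules. What do the frontier orbitals of the two molecules look like? Partner A has the HOMO of partner A at -6.7 eV at B3LYP-D3(BJ)/def2-SVP and the LUMO of partner A at -1.8 eV at B3LYP-D3(BJ)/def2-SVP. Partner B has the HOMO of partner B at -8.9 eV at B3LYP-D3(BJ)/def2-SVP and the LUMO of partner B at -0.3 eV at B3LYP-D3(BJ)/def2-SVP. Which pairing of occupied and empty orbital needs checking? The gap from the HOMO of partner A to the LUMO of partner B at B3LYP-D3(BJ)/def2-SVP, 6.4 eV, is smaller than the gap from the HOMO of partner B to the LUMO of partner A at B3LYP-D3(BJ)/def2-SVP, 7.1 eV.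

How much energy lies between the two sides of the step? The balance is a reaction energy that comes to -86.9 kcal/mol between the separate, relaxed molecules of the two sides, in electronic energy at ωB97M-V/def2-TZVP//B3LYP-D3(BJ)/def2-SVP in the gas phase. The last thing to know is the height of the saddle point. The two molecules have to surmount a barrier of 12.8 kcal/mol above the separated molecules, in electronic energy at ωB97M-V/def2-TZVP//B3LYP-D3(BJ)/def2-SVP in the gas phase. The blind forecast of 12.0 kcal/mol for the barrier in electronic energy above the separated molecules at ωB97M-V/def2-TZVP//B3LYP-D3(BJ)/def2-SVP in the gas phase lies 0.8 kcal/mol under the calculated value and counts as a hit.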